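Question: in `C=CC(C)(N)[C:8](N)=[O:9].[H][H]>>C=CC(C)(N)[CH:8](N)[OH:9]`, which bonds change, and how high is the barrier of this step? The reacting carbon C8 bears an amino group and the doubly bound O9, and its third neighbour is a carbon that carries a vinyl group, a methyl group and a second amino group. A class here gathers steps in which the same bonds change; in this step a carbon-hydrogen bond forms, a hydrogen-oxygen bond forms, a hydrogen-hydrogen bond breaks and a carbon-oxygen double bond becomes a single bond; its fellow members are steps that start from two molecules, from a public data set, recomputed here. The sorting looks at the changing bonds and at which of them share an atom, at nothing beyond in the molecules; the members hold up to 9 non-hydrogen atoms. One reactant is this primary amide, in which C8 has three neighbours and O9 has C8 as its only neighbour. The other reactant is molecular hydrogen, in which Ha and Hb each have the other as their only neighbour. Neither reactant carries a formal charge. The Ha-Hb bond breaks. Hb ends up on the carbon, where C8-Hb forms, and Ha ends up on the oxygen, where O9-Ha forms. The C8-O9 double bond drops to a single bond. At the saddle point, C8, O9, Ha and Hb make up a ring of four atoms. The product `C=CC(C)(N)[CH:8](N)[OH:9]` is new in two bonds: C8 now has four neighbours, among them Hb and the amino group, and O9 now bears Ha as a hydroxyl group.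
In this class two molecules meet at the saddle point; level, geometries and harmonic frequencies: B3LYP-D3(BJ)/def2-SVP, gas phase; both barriers count from the separated molecules. To the electronic barrier is added the change in zero-point energy, the energy that a molecule's vibrations keep even at absolute zero. The electronic barrier of this step, 67.3 kcal/mol, becomes 68.8 kcal/mol with zero-point energy: the correction amounts to +1.5 kcal/mol. In the 44 steps counted for this class the median correction is +1.8 kcal/mol, four in five from +1.1 kcal/mol to +3.0 kcal/mol; this step's correction lies inside that range. To estimate a further step of this class, add 1.8 kcal/mol to its electronic barrier and expect to be within 1.2 kcal/mol, as for at least four in five counted steps. This step's own sum, 69.1 kcal/mol, misses the computed 68.8 kcal/mol by 0.3 kcal/mol: inside the margin.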